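`COC(=O)c1ccc([C:8]#[N+:9][CH-:2]/[CH:5]=[CH:1]/C)cc1>>COC(=O)c1ccc([C:8]2=[N:9][CH:2]=[CH:5][C@H:1]2C)cc1`

`C/[CH:1]=[CH:5]/[CH-:2][N+:9]#[C:8]c1ccc([N+](=O)[O-])cc1>>C[C@@H:1]1[CH:5]=[CH:2][N:9]=[C:8]1c1ccc([N+](=O)[O-])cc1`

The two reactions drawn here belong to one class: read from left to right, each is a 1,5-electrocyclisation of a C-vinyl nitrile ylide.

Same in both: the reacting chain runs C8, N9, C2, C5, C1, with a triple bond between C8 and N9, a formal plus on N9, a formal minus on C2, a double bond between C5 and C1, and a methyl group on C1. Each reactant is an open chain, with the vinyl arm hanging on C2 and an aryl group on C8.

The bond changes are identical in the two reactions. C8-C1 forms, joining the two ends of the chain, and that is the one new bond as drawn. No bond breaks outright, and no hydrogen moves. C8-N9 drops to a double bond, C5-C1 drops to a single bond, and C2-C5 rises to a double bond. The formal charges on N9 and C2 are gone in the drawn product.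

Each product is a five-membered ring of four carbons and one nitrogen. C1 ends up as its one saturated ring carbon, carrying hydrogen and the methyl group.

The one change is the aryl group on C8: the 4-(methoxycarbonyl)phenyl member carries 4-(methoxycarbonyl)phenyl there, the 4-nitrophenyl member carries 4-nitrophenyl. So the varied group sits directly on an atom that gains a bond. The part that actually differs, the methoxycarbonyl or nitro group, stands para to C8 on the benzene ring, further off from the reacting atoms.

Gaps of 1.0 kcal/mol or less are left uncalled; the level B3LYP-D3(BJ)/def2-SVP and the gas phase apply to every barrier here; a barrier means, for both members, the height above the reactant at its lowest located minimum; each structure is optimised at B3LYP-D3(BJ)/def2-SVP, and the harmonic frequencies are computed on it at the same level; 298.15 K and 1 atm, ideal gas, are the conditions of the free energies.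

In electronic energy the barrier is 11.9 kcal/mol for the 4-(methoxycarbonyl)phenyl member and 12.5 kcal/mol for the 4-nitrophenyl member: the two lie 0.6 kcal/mol apart, too close to call.

In free energy, the 4-(methoxycarbonyl)phenyl member has a barrier of 13.2 kcal/mol and the 4-nitrophenyl member one of 14.4 kcal/mol, a gap of 1.2 kcal/mol with the 4-(methoxycarbonyl)phenyl member as the lower.

The change from electronic energy to free energy moves the 4-(methoxycarbonyl)phenyl member's barrier by +1.3 kcal/mol and the 4-nitrophenyl member's by +1.9 kcal/mol; the 4-nitrophenyl member's barrier less the 4-(methoxycarbonyl)phenyl member's makes a gap of +0.6 kcal/mol before the change and of +1.2 kcal/mol after, a move of 0.6 kcal/mol.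

Taking the counted pairs of the class together, 121 pairs of 108 reactions, a single barrier moves by a median of 0.8 kcal/mol, the gap of a pair by a median of 0.4 kcal/mol, signs left aside; eight of ten gaps stay within 1.1 kcal/mol; taken over the 58 pairs whose gap is called in electronic energy: the same order in free energy in 43, the other order in 1, too close to call in 14; this pair is one of those counted.

When a further pair of the class is taken up, take the gap in electronic energy as the estimate of the gap in free energy, usually to within 1.1 kcal/mol; against a gap's 0.4 kcal/mol, a barrier's own median move is 0.8 kcal/mol: twice as much or more; how true the harmonic treatment is lies outside these numbers.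

Worked on this pair: a move of 0.6 kcal/mol, within the allowance of 1.1 kcal/mol; the order of the two is too close to call in electronic energy and called in free energy, with the 4-(methoxycarbonyl)phenyl member the lower.

How often such an estimate holds was counted on some computed cases of the class; for further cases it may hold less often.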